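Let us put on the board what the forecaster could see, and what not. It had the drawn structures, the list of bonds that change, the level and the medium. It had no energy, no length and no bond order from the calculation.

The starting molecule is `CN(O)[C:6](O)([O:4][CH3:9])[O:3]C`. C6 is a tetrahedral carbon that carries a hydroxyl group, the nitrogen substituent and two methoxy groups, one through O4 and one through O3. The methyl carbon C9 hangs on O4. In the products, `CN(O)[C:6](O)=[O:4]` and `C[O:3][CH3:9]`, C9 has moved over to O3. Reading the drawings bond by bond: C9-O3 forms, C9-O4 breaks, O3-C6 breaks, and C6-O4 rises to a double bond. The reacting atoms C6, O4, C9 and O3 close a ring of four atoms at the transition state.

Now the reasoning from the structures alone. The forecaster pictured a methyl carbon bonded partially to both oxygens during a front-side hand-over. It reasoned that the methyl carbon could not reach the linear arrangement of entering and leaving group that a substitution at carbon would want. It reasoned that the small ring would force acute angles at C6 and C9, so the step should be costly. Against that, the forecaster thought the nitrogen and the hydroxyl group on C6 would push electron density toward the departing O3 and would steady positive character at C6, so the barrier should come down somewhat. For the geometry, the forecaster expected the methyl group to sit roughly midway between the two oxygens, with both partial bonds stretched. The forecaster assumed an energy release from making the carbonyl group, so the forming bond to O3 should be somewhat longer than the breaking bond to O4. Its commitment for the look of the saddle point was a central one.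

We turn to the optimised structures, and we start with the methyl carbon. On the side of the oxygen that receives it, the saddle point has C9-O3 at 1.99 Å at the transition state, and the forecast of 2.05 Å for C9-O3 came out 0.06 Å too long, which counts as a hit. On the side of the oxygen that gives it up, we begin from C9-O4 at 1.42 Å at the reactant end of the path and arrive at C9-O4 at 2.10 Å at the transition state. For this second distance, the forecast of 1.95 Å for C9-O4 came out 0.15 Å too short, which counts as a hit. The guess that the forming bond to O3 would be longer than the breaking bond to O4 did not hold, however.

The third bond of the ring is the one from C6 to the departing oxygen. Here the calculation finds O3-C6 at 1.38 Å at the reactant end of the path and then O3-C6 at 1.48 Å at the transition state.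

How far have the bonds come? A word on the scale: the bond orders are of Wiberg's kind, in the IAO basis and the charges are IAO charges, at B3LYP-D3(BJ)/def2-SVP. On that scale, C9-O3 has made 41% of its change in bond order at the transition state, and C9-O4 has made 58% of its change in bond order. For the bond to C6, O3-C6 has made 21% of its change in bond order. On average the three forming and breaking bonds stand at 40% of their change in bond order. Where that places the saddle point on the path: the blind forecast that the transition state would be central holds: this is a central transition state.

What remains is the height of the climb. Our convention: unless something else is named, an energy here is an electronic energy at ωB97M-V/def2-TZVP on geometries from B3LYP-D3(BJ)/def2-SVP in the gas phase, and a barrier is counted from the minimum at the reactant end of the path. The computed path shows a 74.7 kcal/mol barrier in electronic energy above the minimum at the reactant end of the path at ωB97M-V/def2-TZVP//B3LYP-D3(BJ)/def2-SVP in the gas phase. The blind forecast of 48.0 kcal/mol for the barrier in electronic energy above the minimum at the reactant end of the path at ωB97M-V/def2-TZVP//B3LYP-D3(BJ)/def2-SVP in the gas phase came out 26.7 kcal/mol too low.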